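At the reactant end of the path stands the bicyclic lactone `COC(=O)[C@@]12C=C[C@@H](OC1=O)[C@H](C(F)(F)F)C2`, with all its ring bonds intact. With labels on the reacting atoms, the step as drawn is `COC(=O)[C@@:2]12C[C@@H](C(F)(F)F)[C@@H:3]([CH:4]=[CH:7]1)[O:9][C:1]2=O>>COC(=O)[C:2]1=[CH:7][CH:4]=[CH:3][C@H](C(F)(F)F)C1.O=[C:1]=[O:9]`.

Two bridgehead carbons hold the skeleton together: C2 carries the ester group, and C3 carries O9 and one hydrogen. Three bridges of two atoms each join them. One is the lactone bridge of C1 and O9, one is the alkene bridge of C7 and C4, and one is a saturated bridge of a methylene group and a carbon bearing the trifluoromethyl group. Every ring of this skeleton has six members. C1 also carries the carbonyl oxygen, so the lactone bridge holds the whole carbon dioxide unit.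

As drawn, from left to right, this step is a retro-Diels-Alder loss of carbon dioxide from the bicyclic adduct of a 2-pyrone and an alkene.

Two bonds break: C2-C1 and C3-O9. The lactone bridge leaves as carbon dioxide `O=[C:1]=[O:9]`, and the remaining ring is `COC(=O)[C:2]1=[CH:7][CH:4]=[CH:3][C@H](C(F)(F)F)C1`. Reading the two sides against each other, C2-C7 rises to a double bond, C4-C3 rises to a double bond, and C7-C4 drops to a single bond. O9-C1 rises to a double bond in the departing unit. The drawings leave three things open: the height of the path, the place of the transition state on it, and the order in which the two bonds go.

What follows is electronic energy at B3LYP-D3(BJ)/def2-SVP in the gas phase wherever nothing else is named, with each barrier counted from the minimum at the reactant end of the path. Also, the bond orders are of Wiberg's kind, in the IAO basis and the charges are IAO charges. The bonds to watch are C3-O9 and C2-C1. At 27% of the stretch of the path in which the bonds change the electronic energy at B3LYP-D3(BJ)/def2-SVP in the gas phase is 22.3 kcal/mol above the minimum at the reactant end of the path, with C2-C1 at 1.63 Å (bond order 0.80), C3-O9 at 1.90 Å (0.60).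

Where on the path does the transition state lie? The transition state comes at 50% of the stretch of the path in which the bonds change. The path runs in one stage.

How high is that transition state? The climb comes out as a barrier of 29.6 kcal/mol in electronic energy above the minimum at the reactant end of the path at B3LYP-D3(BJ)/def2-SVP in the gas phase. Beside it stands a barrier of 36.3 kcal/mol in electronic energy above the minimum at the reactant end of the path at ωB97M-V/def2-TZVP//B3LYP-D3(BJ)/def2-SVP in the gas phase.

Do C2-C1 and C3-O9 change together or one after the other? Along the path C3-O9 changes before C2-C1. In numbers, C3-O9 is half changed at 39% of the stretch of the path in which the bonds change, and C2-C1 is half changed at 56% of that stretch.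

The same two bonds, C2-C1 and C3-O9, come up again at the next point. At 99% of the stretch of the path in which the bonds change the electronic energy at B3LYP-D3(BJ)/def2-SVP in the gas phase is 7.2 kcal/mol above the minimum at the reactant end of the path, with C2-C1 at 2.42 Å (bond order 0.07), C3-O9 at 2.41 Å (0.03).

The point at 99% of that stretch is not the path's end: its energy stands 22.7 kcal/mol above the minimum at the product end of the path. The calculation gives a reaction energy of -15.5 kcal/mol in electronic energy between the minima at the two ends of the path at B3LYP-D3(BJ)/def2-SVP in the gas phase.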